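The forecaster's first thought went to the drawn change itself, `N[C:5](C[CH:7]([OH:6])[CH3:3])=[O:1]>>N[C:5](C[CH:7]=[O:6])([OH:1])[CH3:3]`.

On the left, C7 carries the methyl carbon C3 and the hydroxyl group with O6 and H6. A methylene links C7 to the amide carbon C5, which is double-bonded to O1. On the right, C3 stands on C5, O1 carries the former H6, and C7 is an aldehyde carbon double-bonded to O6. So C7-C3 breaks and C3-C5 forms, while O6-H6 breaks and O1-H6 forms. The reacting atoms form a ring of six atoms at the transition state.

What kind of event is this? The forecaster pictured a fragmentation of the alcohol in which a bare methyl group would leave C7 and be caught by C5. H6 would shuttle from one oxygen to the other to keep the charges neutral.

How high should such a step climb? The forecaster argued that a methyl group would be poor at carrying a partial negative charge between two carbons. It reasoned that the five-coordinate arrangement at the migrating carbon would be costly as well. The forecaster judged that C5 would be a reluctant acceptor, since adding a carbon there would destroy the amide stabilisation. The forecaster concluded that the step should be clearly uphill. A barrier in the range of uncatalysed alkyl shifts was expected.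

Where should the atoms stand at the top? The methyl group was thought to lie between C7 and C5. The forecaster reasoned that an uphill step would leave the forming bond C3-C5 somewhat more developed. The proton transfer was thought to be easier and to run ahead, and O1-H6 should be close to a complete bond by then. The forecaster inferred that an uphill step with a well-formed carbon-carbon bond would give a late transition state.

Now the height of the climb. Barriers are counted from the minimum at the reactant end of the path; unless something else is named they are given in electronic energy, in the gas phase, at B3LYP-D3(BJ)/def2-SVP. The calculation arrives at a barrier in electronic energy above the minimum at the reactant end of the path at B3LYP-D3(BJ)/def2-SVP in the gas phase that comes to 74.5 kcal/mol. The blind forecast of 70.0 kcal/mol for the barrier in electronic energy above the minimum at the reactant end of the path at B3LYP-D3(BJ)/def2-SVP in the gas phase came out 4.5 kcal/mol too low. Next comes a 23.4 kcal/mol reaction energy in electronic energy between the minima at the two ends of the path at B3LYP-D3(BJ)/def2-SVP in the gas phase. The motion across the top carries a single imaginary frequency of 572i cm-1.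

Where does the methyl group stand on its way across? The optimised structure has a C3-C5 distance of 2.26 Å at the transition state. The forecast of 2.05 Å for C3-C5 came out 0.21 Å too short. The new bond ends with a C3-C5 distance of 1.54 Å at the product end of the path. The bond that the methyl group gives up starts from a C7-C3 distance of 1.53 Å at the reactant end of the path and comes to a C7-C3 distance of 2.25 Å at the transition state.

And the proton between its two oxygens? The computed geometry holds an O1-H6 distance of 1.03 Å. For this length, the forecast of 1.02 Å for O1-H6 came out 0.01 Å too short, which counts as a hit. That bond ends with an O1-H6 distance of 0.97 Å at the product end of the path. On the other side of H6, the path goes from an O6-H6 distance of 0.98 Å at the reactant end of the path to an O6-H6 distance of 1.56 Å at the transition state.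

How far has each bond come in electronic terms? By bond order is meant the Wiberg bond order in the IAO basis, by charge the IAO charge. The carbon framework shows C3-C5 with a bond order of 0.33 at the transition state and C7-C3 with a bond order of 0.34. The proton's two bonds show O1-H6 with a bond order of 0.66 and O6-H6 with a bond order of 0.19. The two carbon-oxygen bonds show C7-O6 with a bond order of 1.58 and C5-O1 with a bond order of 1.22.

What do these orders come to as progress? C3-C5 stands at 34% of its change in bond order, and C7-C3 stands at 66% of its change in bond order. In the proton's case, O1-H6 stands at 79% of its change in bond order, and O6-H6 stands at 81% of its change in bond order. The path runs in one stage, with a synchronicity of 0.84 at the transition state. Along the path O6-H6 changes before C3-C5, and along the path O6-H6 and O1-H6 change together. On average the four forming and breaking bonds stand at 65% of their change in bond order at the transition state.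

The blind forecast that the transition state would be late holds: the saddle point is late.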